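`C[C:8]1=[C:1](c2ccccc2)[CH2:7]C[CH2:5]1`

Which bonds have to be made and broken? Watch H7-H5, H7-C7 and C5-H5 in the reaction as drawn: `C[C:8]1=[C:1](c2ccccc2)[CH2:7]C[CH2:5]1>>C[C:8]1=[CH:5]C[CH:7]=[C:1]1c1ccccc1.[H][H]`. The step drawn here, read from left to right, is a loss of dihydrogen from a five-membered ring (a 1,4-elimination across the ring). What is the reactant? It is `C[C:8]1=[C:1](c2ccccc2)[CH2:7]C[CH2:5]1`, a cyclopentene, and the double bond in its ring is C8-C1. C8 carries a methyl group and C1 carries a phenyl group, and neither of these two atoms holds a hydrogen. C7 and C5 are ring methylene carbons, with C7 bonded to C1 and C5 bonded to C8, and an unlabelled methylene carbon links C7 to C5. Where do the departing hydrogens sit? H7 is one of the two hydrogens on C7, and H5 is one of the two on C5. The new H7-H5 bond joins them in `[H][H]`, and H7-C7 and C5-H5 break. What is new in the ring of `C[C:8]1=[CH:5]C[CH:7]=[C:1]1c1ccccc1`? C7-C1 rises to a double bond, C8-C5 rises to a double bond, and C1-C8 drops to a single bond, with C7 and C5 now bearing one hydrogen each. Both barriers are electronic energies in the gas phase, counted from the reactant at its lowest located minimum, on geometries from B3LYP-D3(BJ)/def2-SVP. From M06-2X/def2-TZVP to ωB97M-V/def2-TZVP this step's barrier goes from 65.7 kcal/mol to 64.6 kcal/mol: by -1.1 kcal/mol. The moves of 266 steps computed alike in its class have the median -1.1 kcal/mol; eight of ten of those steps lie between -1.7 kcal/mol and -0.9 kcal/mol: this step lies inside that span. For a next step of this class computed alike, add the class's median to its barrier at M06-2X/def2-TZVP and allow 0.6 kcal/mol either way for the barrier at ωB97M-V/def2-TZVP: of the steps counted, eight of ten or more bear that out. This step's own barriers, 65.7 kcal/mol at M06-2X/def2-TZVP and 64.6 kcal/mol at ωB97M-V/def2-TZVP, differ by 1.1 kcal/mol; the sum with the median is 64.6 kcal/mol, 0.0 kcal/mol the distance left: within the allowance. The 266 steps counted include this step.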